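`C[CH:6](C)[C:9](C)(C)[Se@:3](C)=[O:8]`

Which of the bonds H6-O8, H6-C6 and C9-Se3 are made, and which are broken, in `C[CH:6](C)[C:9](C)(C)[Se@:3](C)=[O:8]>>C[C:6](C)=[C:9](C)C.C[Se:3][OH:8]`? As drawn, from left to right, this step is a selenoxide syn elimination.

What does the reactant hold at its reacting atoms? It is a single neutral molecule, with no formal charge drawn on any atom. Se3 carries a methyl group, O8 and C9, and its configuration is drawn as defined. O8 is bound to Se3 alone. C9 carries two methyl groups, Se3 and C6, and bears no hydrogen. C6 carries two methyl groups, C9 and H6, and H6 is the one hydrogen on C6.

How are these atoms linked to one another? The bonds of the reactant connect them in a chain: H6 to C6, C6 to C9, C9 to Se3, Se3 to O8. H6 and O8 are the two ends of this chain, and the left side of the arrow has no bond between them.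

Which bonds change? H6-C6 breaks. C9-Se3 breaks, and this is the one link between Se3 and the skeleton of six carbons. H6-O8 forms. C6-C9 rises to a double bond. Se3 and O8 stay bonded to each other on both sides of the arrow, drawn with a double link on the left and a single link on the right. The four methyl groups on C6 and C9 and the methyl group on Se3 take no part in these changes.

What stands on the right of the arrow? Two neutral molecules. One is an alkene with four methyl groups on its double bond. In the other, Se3 bears its methyl group and O8, O8 bears the former H6, and the selenium carries no mark of configuration.

In this class one molecule passes through the saddle point; level, geometries and harmonic frequencies: B3LYP-D3(BJ)/def2-SVP; an ideal gas, 298.15 K, 1 atm; barriers count from the reactant at its lowest located minimum. From electronic to Gibbs free energy a barrier adds three changes: zero-point energy, thermal enthalpy, and entropy times minus the temperature. A correction of -3.6 kcal/mol leads from 16.8 kcal/mol in electronic energy to 13.2 kcal/mol in free energy. The entropy term alone comes to -0.1 kcal/mol: a single molecule keeps its translation and nearly all its rotation on the way to the saddle point. 69 reactions counted for the class: a median correction of -3.6 kcal/mol, four in five between -4.3 kcal/mol and -3.0 kcal/mol; here it lies inside that range. What to try on a further reaction of the class: take off 3.6 kcal/mol, allow a margin of 0.7 kcal/mol; at least four cases in five stayed inside that. For this reaction the median correction gives 13.2 kcal/mol, the computed barrier 13.2 kcal/mol: a gap of 0.0 kcal/mol, inside the margin.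

How often such an estimate holds was counted on some computed cases of the class; for further cases it may hold less often.

On the same geometries the more reliable ωB97M-V/def2-TZVP gives this step an electronic barrier of 26.1 kcal/mol.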